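`FC(F)(F)[C:5]([CH:4]=[C:1]=[O:7])=[O:3].Fc1ccc([C:10]#[CH:2])cc1>>Fc1ccc(-[c:10]2[c:1](=[O:7])[cH:4][c:5](C(F)(F)F)[o:3][cH:2]2)cc1`

`Cl[C:5]([CH:4]=[C:1]=[O:7])=[O:3].Fc1ccc([C:10]#[CH:2])cc1>>Fc1ccc(-[c:10]2[c:1](=[O:7])[cH:4][c:5](Cl)[o:3][cH:2]2)cc1`

Each of the two reactions drawn here, read from left to right, is a [4+2] cycloaddition of an alpha-oxoketene with an alkyne to a 4H-pyran-4-one.

What stays the same in the trifluoromethyl member and the chloro member is the alkyne and the way the atoms join. The alkyne is terminal: C2 carries hydrogen, and C10 carries a para-fluorophenyl ring. The other partner in each case is an alpha-oxoketene, a chain in which O3 is double-bonded to C5, C5 is singly bonded to C4, C4 bears one hydrogen and is double-bonded to C1, and C1 carries the ketene oxygen O7. Two bonds form, O3-C2 and C1-C10, and none breaks. O3 thus ends on the hydrogen-bearing alkyne carbon, and C1 on the aryl-bearing one. In the same step, O3-C5 drops to a single bond, C4-C1 drops to a single bond, C5-C4 rises to a double bond, and C2-C10 drops from a triple to a double bond.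

The one group that differs stands on C5: a trifluoromethyl group in the trifluoromethyl member, a chlorine atom in the chloro member. C5 forms no new bond of its own, but it is directly bonded to O3, which does. The group therefore sits next to an atom that gains a bond.

Each product has a six-membered ring of five carbons and one oxygen. In the products, O7 remains on C1 as the ring carbonyl oxygen, C10 holds the para-fluorophenyl ring, and C5, bonded to the ring oxygen O3, holds the varied group.

Either member's barrier starts from the separated molecules; the barriers are given in electronic energy, all of them at B3LYP-D3(BJ)/def2-SVP; each structure is the one optimised in the gas phase, with the solvent model added by a single-point calculation; a gap is called only where it is larger than 1.0 kcal/mol.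

In the gas phase the barrier is 16.0 kcal/mol for the trifluoromethyl member and 20.3 kcal/mol for the chloro member; between the two lies a gap of 4.3 kcal/mol, the trifluoromethyl member being the lower.

The trifluoromethyl member's barrier stands at 17.6 kcal/mol and the chloro member's at 21.6 kcal/mol in a conductor-like polarizable continuum model of toluene; the trifluoromethyl member's is the lower by 4.0 kcal/mol.

Between the gas phase and the conductor-like model of toluene the two barriers move by +1.6 kcal/mol (the trifluoromethyl member) and +1.3 kcal/mol (the chloro member); the gap, the chloro member's barrier less the trifluoromethyl member's, goes from +4.3 kcal/mol to +4.0 kcal/mol: a move of 0.3 kcal/mol.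

Taking the counted pairs of the class together, 299 pairs of 216 reactions, barriers move by 1.4 kcal/mol in the median, gaps by 0.2 kcal/mol, each taken without its sign; in eight of ten pairs the gap moves by 0.4 kcal/mol at most; the order that is called in the gas phase, in 196 pairs, stands in the conductor-like model of toluene in 181, is turned round in none and is too close to call in 15; the count takes in this pair too.

As for a further pair of this class, the gap in the gas phase stands for the gap in the conductor-like model of toluene, give or take 0.4 kcal/mol in eight cases of ten; a single barrier is another matter: its median move, 1.4 kcal/mol, is at least twice the gap's, 0.2 kcal/mol; these numbers leave aside how near the continuum model comes to the truth.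

This pair's gap moves by 0.3 kcal/mol, within the allowance of 0.4 kcal/mol; the trifluoromethyl member has the lower barrier in the gas phase and in the conductor-like model of toluene alike: the order holds.

How often such an estimate holds was counted on some computed cases of the class; for further cases it may hold less often.

The gas-phase barriers are better taken from ωB97M-V/def2-TZVP, which on the same geometries gives 23.7 kcal/mol for the trifluoromethyl member and 27.4 kcal/mol for the chloro member.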